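`[cH:7]1cccc2cc[cH:6][c:8]([c:10]21)-[n:9]1[c:3](c(/C=C2/C(N(/C(S2)=N/C)C)=O)c[c:5]1[CH3:1])[CH3:4]`

Every bond stays the same on both sides of this step: the pyrrole ring, the naphthalene, the methyl groups on C5 and C3, and the vinyl link to the ring holding sulfur, a carbonyl and a methyl-bearing nitrogen. Here is the molecule, drawn once for both ends:

`[cH:7]1cccc2cc[cH:6][c:8]([c:10]21)-[n:9]1[c:3](c(/C=C2/C(N(/C(S2)=N/C)C)=O)c[c:5]1[CH3:1])[CH3:4]`

The moving part is N9-C8, the bond from the pyrrole nitrogen to the naphthalene. The step is the passage of two joined aromatic rings through one plane. Of the four atoms beside the axis, C10 belongs to a fused ring, C6 bears a hydrogen, C5 bears a methyl group and C3 bears a methyl group. Going through the plane brings C5 past C6 and C3 past C10. Behind structures and energies stands OrbMol v2, a neural network potential.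

The forecaster saw a methyl on each pyrrole carbon beside nitrogen, facing H6 on C6 along one edge and the fused carbon C10 with its peri hydrogen H7 along the other, and judged that conjugation across the bond could not compete with that steric demand. The start therefore had to sit almost square, with only a little tilt coming from the unequal edges. In the flat form, the forecaster pictured the methyl on C5 sliding past H6 as a modest clash, the kind a methyl meets in passing an ortho hydrogen. The methyl on C3 had to pass C10 and run into H7, which acted like a true ortho substituent, and the bulky vinyl-linked group beside that methyl kept it from bending away, making this the severe contact. The forecaster allowed some relief from the exterior angles of the pyrrole, which splay the methyls outward, and from a stretching pivot, buckling rings and a rotating methyl. Overall the case looked like a heavily ortho-substituted biaryl with a wider bay, and the forecaster settled on a barrier to suit.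

Here is what the calculation found. In the form it leaves the twist of one ring against the other is about 85°, at the transition state 17°, in the form it reaches about 85°. For the twist at the start the forecast came to 86°, about 1° too wide. The torsion C5-N9-C8-C10 measures 167° in the transition structure. Keep the labels in view for the contacts: H1 sits on the methyl at C5, H6 on C6, H4 on the methyl at C3, and H7 on the naphthalene carbon bonded to C10. At the saddle point, where C5 meets C6, H1···H6 is down to 1.91 Å. On the edge where C3 faces C10, the closest contact at the transition state is H4···H7 at 1.89 Å. In the form it leaves the angle C3-N9-C8 is 125°, at the saddle point 132°, in the form it reaches 125°. N9-C8 comes to 1.44 Å at the transition state, against 1.43 Å in the form it leaves and 1.43 Å in the form it reaches. Barriers start from the starting minimum, in gas-phase electronic energy. The passage crosses a saddle point 37.4 kcal/mol above the start. One starting conformer lies behind the barrier. The end lies at 0.0 kcal/mol against the start, which counts as level. The potential approximates ωB97M-V with def2-TZVPD. On the barrier the forecaster gave 22.0 kcal/mol, which is 15.4 kcal/mol too low. Only this passage was computed, not the one that brings C5 past C10.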